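`N[c:7]1[nH][c:6](=O)[cH:4]c[c:5]1O`

Let us start with the bookkeeping of bonds. C6-C7 forms, C5-C4 forms, and C6-C4 breaks. That is all you need in order to follow the skeleton from `N[c:7]1[nH][c:6](=O)[cH:4]c[c:5]1O` to `N[C@@:7]1([C:5]2(O)C=[CH:4]2)N[C:6]1=O`.

What do you have in your hands at the start? A ring of six atoms, five carbons and one nitrogen, carrying an amino group on C7, a hydroxyl group on C5 and a carbonyl oxygen on C6. C4 is joined to C6 on one side and, through one further carbon, to C5 on the other. Now redraw it. C6 lets go of C4 and attaches itself to C7, so C6, C7 and the ring nitrogen close a ring of three atoms that keeps the carbonyl group. C4 attaches itself to C5, so C4, C5 and the carbon between them close a second ring of three atoms, with the double bond inside it and the hydroxyl group still on C5. The two small rings hang on each other through C7 and C5.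

And at the saddle point? There the reacting atoms C4, C5, C6 and C7 form a ring of four atoms.

Two questions are open. How high is the climb to that saddle point? And how much does the answer move when the same geometries are handed to another level?

You need a convention for that: what follows is electronic energy at B3LYP-D3(BJ)/def2-SVP in the gas phase wherever nothing else is named, with each barrier counted from the minimum at the reactant end of the path.

For the climb the calculation finds a barrier of 133.8 kcal/mol in electronic energy above the minimum at the reactant end of the path at B3LYP-D3(BJ)/def2-SVP in the gas phase. At the far end of the path stands the product, with a reaction energy of 102.1 kcal/mol in electronic energy between the minima at the two ends of the path at B3LYP-D3(BJ)/def2-SVP in the gas phase.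

Now hand the same geometries to the next level in line. The single points return a barrier of 133.2 kcal/mol in electronic energy above the minimum at the reactant end of the path at B3LYP/def2-SVP//B3LYP-D3(BJ)/def2-SVP in the gas phase. As for the shift, going from B3LYP-D3(BJ)/def2-SVP to B3LYP/def2-SVP//B3LYP-D3(BJ)/def2-SVP, in electronic energy in the gas phase, moves the barrier, counted from the minimum at the reactant end of the path, by 0.6 kcal/mol, which counts as about the same.

Next comes another functional with another basis set. What does it make of the saddle point? You get a barrier of 130.3 kcal/mol in electronic energy above the minimum at the reactant end of the path at M06-2X/def2-TZVP//B3LYP-D3(BJ)/def2-SVP in the gas phase, and beside it a reaction energy of 91.8 kcal/mol in electronic energy between the minima at the two ends of the path at M06-2X/def2-TZVP//B3LYP-D3(BJ)/def2-SVP in the gas phase. Against the geometry's own level, going from B3LYP-D3(BJ)/def2-SVP to M06-2X/def2-TZVP//B3LYP-D3(BJ)/def2-SVP, in electronic energy in the gas phase, lowers the barrier, counted from the minimum at the reactant end of the path, by 3.5 kcal/mol.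

One level remains. It yields a barrier of 127.7 kcal/mol in electronic energy above the minimum at the reactant end of the path at ωB97M-V/def2-TZVP//B3LYP-D3(BJ)/def2-SVP in the gas phase. For the product end it yields a reaction energy of 93.8 kcal/mol in electronic energy between the minima at the two ends of the path at ωB97M-V/def2-TZVP//B3LYP-D3(BJ)/def2-SVP in the gas phase. Here, going from B3LYP-D3(BJ)/def2-SVP to ωB97M-V/def2-TZVP//B3LYP-D3(BJ)/def2-SVP, in electronic energy in the gas phase, lowers the barrier, counted from the minimum at the reactant end of the path, by 6.1 kcal/mol.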